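`O=[C:9]=[CH:8]F.CC(C)OC[CH:2]=[O:3]>>CC(C)OC[C@@H:2]1[C@H:8](F)[C:9](=O)[O:3]1`

`C[CH:8]=[C:9]=O.CC(C)OC[CH:2]=[O:3]>>CC(C)OC[C@H:2]1[C@@H:8](C)[C:9](=O)[O:3]1`

As drawn, from left to right, either reaction is a [2+2] cycloaddition of a ketene with a carbonyl compound to a beta-lactone.

The fluoro member and the methyl member share one carbonyl partner, `CC(C)OC[CH:2]=[O:3]`, an aldehyde whose carbonyl carbon C2 is double-bonded to O3 and carries a methylene group, and that methylene group is linked through an ether oxygen to an isopropyl group. The other partner is a ketene in each member: C9 is the central carbon, double-bonded both to its own oxygen and to C8, and C8 bears one hydrogen and one further group. In both members two bonds form, C8-C2 and C9-O3. C8-C9 and C2-O3, double in the reactants, each drops to a single bond, and the drawing shows no bond that breaks outright. The one group that is changed is the further group on C8: a fluorine atom in the fluoro member, a methyl group in the methyl member. It sits directly on a reacting atom, one that gains a bond to C2. Each product is a beta-lactone with a four-membered ring. Its ring runs through C2, C8, C9 and O3, C9 keeps its oxygen as the lactone carbonyl, C2 carries the isopropyl ether side chain, and C8 carries the changed group.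

Each structure is the one optimised at B3LYP-D3(BJ)/def2-SVP, whatever the level of its energy; electronic energy and the gas phase apply to every barrier here; either member's barrier starts from the separated molecules; no lower barrier is named where the two lie within 1.0 kcal/mol.

The barriers at B3LYP-D3(BJ)/def2-SVP are 6.9 kcal/mol for the fluoro member and 18.1 kcal/mol for the methyl member, a gap of 11.2 kcal/mol with the fluoro member as the lower.

At ωB97M-V/def2-TZVP the barrier is 11.0 kcal/mol for the fluoro member and 22.3 kcal/mol for the methyl member; the gap is 11.3 kcal/mol, and the lower barrier is the fluoro member's.

With the change of level the fluoro member's barrier moves by +4.1 kcal/mol and the methyl member's by +4.2 kcal/mol: the gap (the methyl member's barrier less the fluoro member's) goes from +11.2 kcal/mol to +11.3 kcal/mol and so moves by 0.1 kcal/mol.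

Taking the counted pairs of the class together, 461 pairs of 357 reactions, a barrier's move has a median size of 4.7 kcal/mol, a gap's move one of 0.7 kcal/mol, and eight of ten gaps move by no more than 1.5 kcal/mol; where the gap is called at B3LYP-D3(BJ)/def2-SVP, in 338 pairs, the order holds at ωB97M-V/def2-TZVP in 306, turns in 4 and is too close to call in 28; this pair is among those counted.

If a further pair of this class is in question, the estimate of the gap at ωB97M-V/def2-TZVP is the gap at B3LYP-D3(BJ)/def2-SVP, to within 1.5 kcal/mol in eight cases of ten; against a gap's 0.7 kcal/mol, a barrier's own median move is 4.7 kcal/mol: twice as much or more; none of these numbers says how accurate either level is.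

The gap of this pair moves by 0.1 kcal/mol, which lies within the 1.5 kcal/mol that covers eight cases of ten; the fluoro member has the lower barrier at B3LYP-D3(BJ)/def2-SVP and at ωB97M-V/def2-TZVP alike: the order holds.

How often such an estimate holds was counted on some computed cases of the class; for further cases it may hold less often.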